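The frontier orbital energies of two molecules open this step, and partner A is `CCC[C:5]#[N+:3][S-:6]`, which bears N3, C5 and S6, and partner B is `C[C:4](C)=[N:9]CC#N`, which bears C4 and N9. For partner A the calculation places the HOMO of partner A at -5.7 eV at B3LYP-D3(BJ)/def2-SVP and the LUMO of partner A at -0.2 eV at B3LYP-D3(BJ)/def2-SVP. Partner B has the HOMO of partner B at -7.1 eV at B3LYP-D3(BJ)/def2-SVP and the LUMO of partner B at -0.6 eV at B3LYP-D3(BJ)/def2-SVP. Which filled orbital lies closer to the empty orbital of the other molecule? The gap from the HOMO of partner A to the LUMO of partner B at B3LYP-D3(BJ)/def2-SVP, 5.1 eV, is smaller than the gap from the HOMO of partner B to the LUMO of partner A at B3LYP-D3(BJ)/def2-SVP, 6.9 eV.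

What do these two molecules make when they meet? The step as drawn is `CCC[C:5]#[N+:3][S-:6].C[C:4](C)=[N:9]CC#N>>CCC[C:5]1=[N:3][S:6][N:9](CC#N)[C:4]1(C)C`. The step drawn here, read from left to right, is a 1,3-dipolar cycloaddition of a nitrile sulfide to an imine. This way round is one of two ways in which these two partners could add; calculation alone does not settle which way such partners take in an experiment.

Which bonds have to change? Two bonds form, C5-C4 and S6-N9, and a five-membered ring closes through C5, N3, S6, N9 and C4. C5-N3 drops to a double bond, and C4-N9 drops to a single bond. Partner A carries a formal positive charge on N3 and a formal negative charge on S6, and the product drawn has neither. A propyl chain sits on C5, two methyl groups sit on C4, and a cyanomethyl group sits on N9. How long are the new contacts at the saddle point, and how far has each bond come there?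

The optimised structure has 2.10 Å for C5-C4 and 2.52 Å for S6-N9 at the transition state. The finished ring has C5-C4 measuring 1.55 Å at the product end of the path and S6-N9 measuring 1.76 Å. To follow the bonds by their orders, note that the bond orders are of Wiberg's kind, in the IAO basis and the charges are IAO charges, at B3LYP-D3(BJ)/def2-SVP. The new bonds stand at a bond order of 0.38 for C5-C4 at the transition state and a bond order of 0.30 for S6-N9. The two bonds present from the start carry a bond order of 2.06 for C5-N3 and a bond order of 1.49 for C4-N9. C5-C4 has made 41% of its change in bond order, and S6-N9 has made 32% of its change in bond order.

Where on the path does this point lie? The two forming bonds have made 37% of their change in bond order on average. This is an early transition state, and the path runs in one stage.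

Which partner gives electrons on the way there? Partner A has given up 0.12 e of charge at the transition state, and partner B has taken up 0.12 e of charge at the transition state. The sulfur atom of partner A has -0.16 e on S6 at the reactant end of the path and 0.14 e on S6 at the transition state.

What does it cost to bend each partner into its shape at the saddle point? Energies now enter the account, and unless something else is named, an energy here is an electronic energy with zero-point energy at ωB97M-V/def2-TZVP on geometries from B3LYP-D3(BJ)/def2-SVP in the gas phase and a barrier is counted from the separated molecules. The electronic distortion energy of partner A at B3LYP-D3(BJ)/def2-SVP in the gas phase, 21.8 kcal/mol, is larger than that of partner B, 12.4 kcal/mol. Against this cost stands an electronic interaction energy of -23.0 kcal/mol between the two distorted partners at the transition state at B3LYP-D3(BJ)/def2-SVP in the gas phase.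

How high is the climb? The calculation arrives at a barrier of 19.0 kcal/mol at ωB97M-V/def2-TZVP//B3LYP-D3(BJ)/def2-SVP in the gas phase, in electronic energy with zero-point energy, above the separated molecules.

And where does the step end? Beyond the saddle point lies the ring, with a reaction energy of -30.5 kcal/mol at ωB97M-V/def2-TZVP//B3LYP-D3(BJ)/def2-SVP in the gas phase, in electronic energy with zero-point energy, between the separate, relaxed molecules of the two sides.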